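`C[C:3]1(C)[CH:6]=[CH:1][C:9](c2ccc(Br)cc2)=[CH:4][S:2]1`

A: Start with the substituents. Two methyl groups sit on C3, the saturated ring carbon, and S2 is its neighbour in the ring. A bromophenyl group sits on C9, and C4 stands between C9 and S2. The step as drawn is `C[C:3]1(C)[CH:6]=[CH:1][C:9](c2ccc(Br)cc2)=[CH:4][S:2]1>>C[C:3](C)=[CH:6]/[CH:1]=[C:9](/c1ccc(Br)cc1)[CH:4]=[S:2]`.

B: What kind of step is that?

A: The step drawn here, read from left to right, is a six-electron ring opening of a 2H-thiopyran, in which the bond from sulfur to the saturated ring carbon breaks, to an open-chain thiocarbonyl compound with a cis middle double bond.

B: Walk me through the drawn bonds.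

A: S2-C3 breaks. C3-C6, C1-C9 and S2-C4 each rise to a double bond, while C6-C1 and C9-C4 drop to single bonds.

B: What would one expect from the structures alone?

A: The forecaster reasoned that the two methyl groups on C3 would weaken the carbon-sulfur bond. It reasoned that the trisubstituted alkene left behind should help the product. The bromophenyl group was expected to extend the conjugation and lower both the product and the saddle point. The forecaster argued that a carbon-sulfur double bond would be weak against the sigma bond lost. The open chain should therefore lie above the ring. The forecaster thought the saddle point would retain cyclic conjugation, and that the sulfur lone pairs would take part readily. It concluded that the step should be uphill, and that these factors should ease the barrier.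

B: How high is it, then?

A: The convention comes first: energies are given in electronic energy at ωB97M-V/def2-TZVP//B3LYP-D3(BJ)/def2-SVP in the gas phase, unless something else is named, and a barrier is counted from the reactant at its lowest located minimum. The calculation gives a barrier in electronic energy above the reactant at its lowest located minimum at ωB97M-V/def2-TZVP//B3LYP-D3(BJ)/def2-SVP in the gas phase that comes to 32.0 kcal/mol. The blind forecast of 26.0 kcal/mol for the barrier in electronic energy above the reactant at its lowest located minimum at ωB97M-V/def2-TZVP//B3LYP-D3(BJ)/def2-SVP in the gas phase came out 6.0 kcal/mol too low.

B: Is there another place to count from?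

A: The minimum at the reactant end of the path is a starting point of its own. That zero yields a barrier in electronic energy above the minimum at the reactant end of the path at ωB97M-V/def2-TZVP//B3LYP-D3(BJ)/def2-SVP in the gas phase that comes to 32.0 kcal/mol.

B: And with other levels on the same geometries?

A: The barrier in electronic energy above the reactant at its lowest located minimum in the gas phase, always with the saddle point and the minima on both sides as optimised at B3LYP-D3(BJ)/def2-SVP, comes to 23.8 kcal/mol at B3LYP-D3(BJ)/def2-SVP, 23.0 kcal/mol at B3LYP/6-31G(d), 23.2 kcal/mol at B3LYP-D3(BJ)/6-31G(d), 29.8 kcal/mol at ωB97X-D/def2-SVP and 32.0 kcal/mol at ωB97M-V/def2-TZVP.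

B: What does each shift come to?

A: Take them one at a time. Set against B3LYP-D3(BJ)/def2-SVP, B3LYP/6-31G(d)//B3LYP-D3(BJ)/def2-SVP moves the barrier, counted from the reactant at its lowest located minimum, by 0.8 kcal/mol, which counts as about the same, both in electronic energy in the gas phase. Next, set against B3LYP-D3(BJ)/def2-SVP, B3LYP-D3(BJ)/6-31G(d)//B3LYP-D3(BJ)/def2-SVP moves the barrier, counted from the reactant at its lowest located minimum, by 0.6 kcal/mol, which counts as about the same, both in electronic energy in the gas phase. The third case: set against B3LYP-D3(BJ)/def2-SVP, ωB97X-D/def2-SVP//B3LYP-D3(BJ)/def2-SVP raises the barrier, counted from the reactant at its lowest located minimum, by 6.0 kcal/mol, both in electronic energy in the gas phase.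

B: And a continuum around the molecule?

A: Four such treatments come last. Going from the gas phase to a conductor-like polarizable continuum model of acetonitrile at B3LYP-D3(BJ)/def2-SVP, in electronic energy, moves the barrier, counted from the reactant at its lowest located minimum, by 0.6 kcal/mol, which counts as about the same. With the second model of that solvent, going from the gas phase to the SMD (solvation model based on density) continuum model of acetonitrile at B3LYP-D3(BJ)/def2-SVP, in electronic energy, moves the barrier, counted from the reactant at its lowest located minimum, by 0.5 kcal/mol, which counts as about the same.

B: And the other solvent?

A: Going from the gas phase to a conductor-like polarizable continuum model of toluene at B3LYP-D3(BJ)/def2-SVP, in electronic energy, moves the barrier, counted from the reactant at its lowest located minimum, by 0.2 kcal/mol, which counts as about the same. Its second model: going from the gas phase to the SMD (solvation model based on density) continuum model of toluene at B3LYP-D3(BJ)/def2-SVP, in electronic energy, moves the barrier, counted from the reactant at its lowest located minimum, by 0.3 kcal/mol, which counts as about the same.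

B: Where does the step lead?

A: The path ends with a reaction energy in electronic energy between the minima at the two ends of the path at ωB97M-V/def2-TZVP//B3LYP-D3(BJ)/def2-SVP in the gas phase that comes to 25.5 kcal/mol. The path also shows a reaction energy in electronic energy between the minima at the two ends of the path at B3LYP-D3(BJ)/def2-SVP in the gas phase that comes to 19.7 kcal/mol. The separate molecules have a reaction energy in electronic energy between the separate, relaxed molecules of the two sides at ωB97M-V/def2-TZVP//B3LYP-D3(BJ)/def2-SVP in the gas phase that comes to 19.5 kcal/mol. The blind forecast of 10.0 kcal/mol for the reaction energy in electronic energy between the separate, relaxed molecules of the two sides at ωB97M-V/def2-TZVP//B3LYP-D3(BJ)/def2-SVP in the gas phase came out 9.5 kcal/mol too low.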